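I start with the bonds. In `C[C:2](=[O:8])[N:1](C)[SiH2:5]Cc1ccccc1>>C/[C:2]([O:8][SiH2:5]Cc1ccccc1)=[N:1]\C` I have to make Si5-O8 and break Si5-N1. Now I read the atoms one by one. Si5 carries two hydrogens and a benzyl group, and on the left it is bonded to N1. N1 also carries a methyl group and is bonded to C2. C2 carries a methyl group of its own and O8. On the left, O8 is bonded to C2 alone, by a double bond. On the right, O8 is bonded to C2 and Si5, and N1 is bonded to C2 and its methyl group. The drawing also changes around C2: N1-C2 rises to a double bond, and C2-O8 drops to a single bond.

The step drawn here, read from left to right, is a 1,3-shift of a silyl group from nitrogen to oxygen.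

I fix my questions now. How high does the saddle point stand above the reactant? How far apart do the reactant and the product lie? How far does each number differ from one level to the next?

The saddle point and the minima on both sides were optimised at B3LYP-D3(BJ)/def2-SVP. I begin with that level, the geometry's own. Energies are given in electronic energy at B3LYP-D3(BJ)/def2-SVP in the gas phase and a barrier is counted from the reactant at its lowest located minimum, unless something else is named.

Now the height. The calculation finds a barrier that comes to 14.6 kcal/mol above the reactant at its lowest located minimum, in electronic energy at B3LYP-D3(BJ)/def2-SVP in the gas phase. For the two ends I note a reaction energy that comes to 7.3 kcal/mol between the reactant and the product, each at its lowest located minimum, in electronic energy at B3LYP-D3(BJ)/def2-SVP in the gas phase.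

That is my starting pair. From here I keep every structure as it stands and change the level alone. Each other level is a single point on those geometries.

I take M06-2X/6-31G(d) next. The step now has a barrier that comes to 13.4 kcal/mol above the reactant at its lowest located minimum, in electronic energy at M06-2X/6-31G(d)//B3LYP-D3(BJ)/def2-SVP in the gas phase. For the two ends I note a reaction energy that comes to 5.8 kcal/mol between the reactant and the product, each at its lowest located minimum, in electronic energy at M06-2X/6-31G(d)//B3LYP-D3(BJ)/def2-SVP in the gas phase. What is the shift against the geometry's own level? Going from B3LYP-D3(BJ)/def2-SVP to M06-2X/6-31G(d)//B3LYP-D3(BJ)/def2-SVP, in electronic energy in the gas phase, lowers the barrier, counted from the reactant at its lowest located minimum, by 1.2 kcal/mol.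

One level remains, ωB97X-D/def2-TZVP. Here the step has a barrier that comes to 13.9 kcal/mol above the reactant at its lowest located minimum, in electronic energy at ωB97X-D/def2-TZVP//B3LYP-D3(BJ)/def2-SVP in the gas phase. The two ends come with a reaction energy that comes to 6.9 kcal/mol between the reactant and the product, each at its lowest located minimum, in electronic energy at ωB97X-D/def2-TZVP//B3LYP-D3(BJ)/def2-SVP in the gas phase. I ask for the shift once again. Going from B3LYP-D3(BJ)/def2-SVP to ωB97X-D/def2-TZVP//B3LYP-D3(BJ)/def2-SVP, in electronic energy in the gas phase, moves the barrier, counted from the reactant at its lowest located minimum, by 0.7 kcal/mol: the two values count as about the same.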